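`CC1(O)C[C:8](C)(N)[C:7]1(C)[OH:5]`

The bonds to be made and broken, among the atoms C8, C7, O5 and H5, are read off the drawn reaction `CC1(O)C[C:8](C)(N)[C:7]1(C)[OH:5]>>CC(O)(C[CH:8](C)N)[C:7](C)=[O:5]`. A class here gathers steps in which the same bonds change; in this step a carbon-hydrogen bond forms, a carbon-carbon bond breaks, a hydrogen-oxygen bond breaks and a carbon-oxygen single bond becomes a double bond; its fellow members are steps that start from one molecule, from two public data sets, recomputed here. The sorting looks at the changing bonds and at which of them share an atom, at nothing beyond in the molecule; the members hold up to 10 non-hydrogen atoms. The reactant is a cyclobutane whose four ring carbons run in the order C7, C8, a methylene carbon and a further carbon that closes back onto C7. That further carbon bears a methyl group and a hydroxyl group. C7 bears a methyl group and the hydroxyl group made up of O5 and H5. C8, its ring neighbour, bears a methyl group and an amino group. Neither C7 nor C8 carries a hydrogen of its own; each has four bonds to other atoms. H5 stands on O5, three bonds from C8 along the path through C7. Neither structure carries a formal charge, and reactant and product are isomers. In the step C8-C7 breaks, which opens the ring between the two neighbouring substituted carbons. O5-H5 breaks as well, and C8-H5 forms, so the hydrogen taken from the oxygen ends on C8. C7-O5 rises to a double bond. At the saddle point C8, C7, O5 and H5 form a ring of four atoms. The product is an open chain of the four former ring carbons with C7 and C8 at its ends: C7 is now a ketone carbon, and C8 now bears the former H5. One level throughout, B3LYP-D3(BJ)/def2-SVP, geometries and harmonic frequencies included; 298.15 K, an ideal gas at 1 atm; in this class one molecule passes through the saddle point; each barrier is taken from the minimum at the reactant end of the path. From electronic to Gibbs free energy a barrier adds three changes: zero-point energy, thermal enthalpy, and entropy times minus the temperature. This step's barrier goes from 72.0 kcal/mol in electronic energy to 67.1 kcal/mol in free energy: by -4.9 kcal/mol. The entropy term alone comes to -0.8 kcal/mol: a single molecule keeps its translation and nearly all its rotation on the way to the saddle point. -5.2 kcal/mol is the median correction over 191 of the class's steps, and -6.4 kcal/mol to -3.9 kcal/mol holds four in five of them; the step told here lies inside that range. Taking 5.2 kcal/mol off the electronic barrier of each of these steps gave the one in free energy to within 1.3 kcal/mol in at least four cases in five: the margin to keep. 72.0 kcal/mol less 5.2 kcal/mol leaves 66.8 kcal/mol; computed: 67.1 kcal/mol; the gap, 0.3 kcal/mol, lies inside the margin.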